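The forecaster could see the structures and the bonds that change, and it could see no number of the calculation. The reaction as drawn is `c1cccc(c1)[C@H]1CC(c2cc3ccccc3cc2)=NN1C[CH:3]=[O:10].[C@@H]1([C:7](=O)[OH:9])CCC[N:8]1/[CH:11]=[CH:1]/C>>C[C@H:1]([C@@H:3]([OH:10])CN1N=C(C[C@@H]1c1ccccc1)c1ccc2c(cccc2)c1)/[CH:11]=[N+:8]1/CCC[C@H]1[C:7](=O)[O-:9]`.

The drawing shows an addition of a proline enamine to an aldehyde.

Which atoms take part? C3 is the aldehyde carbon of the substrate and O10 is its oxygen. C1 is the enamine carbon that bears the methyl group, and C11 joins it to the ring nitrogen N8. H9 is the acid proton on O9, in the carboxylic acid group around C7 on the proline ring. Between the two sides C3-C1 forms, O10-H9 forms and H9-O9 breaks. C11-C1 turns into a single bond, N8-C11 turns into a double bond and O10-C3 becomes single. In the product N8 carries a positive formal charge and O9 a negative one.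

What should the transition state look like? The forecaster expected C1 to attack C3 while the acid would hand H9 to O10. It reasoned that charge separation would be costly in the gas phase, so attack and proton transfer should be tightly coupled. It thought that the ring nitrogen near C3 would activate the carbonyl and that the enamine would be electron-rich. The forecaster expected a fairly early to central approach with a C3-C1 distance typical of enamine additions assisted by an acid.

And the proton? The forecaster reasoned that O10 would become strongly basic as C3 pyramidalized, so H9 should be well along in its transfer. It also thought that the zwitterion would be poorly stabilized in the gas phase, so H9 should be unlikely to have left the carboxylate fully. It pictured a stretched H9-O9 distance with H9 roughly shared and leaning toward O10.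

How high should the barrier be? The forecaster expected the partners to gain stabilization on pairing from the contact between acid and carbonyl and from dispersion with the large substrate. It reasoned that this gain would roughly cancel the intrinsic barrier of the paired partners, so the transition state should lie close to the separated reactants and slightly above them.

What does the energy come to? Both geometries and energies rest on a neural network potential named OrbMol v2. Numbers mean gas-phase electronic energy, counted from the isolated molecules. The computation shows a 2.9 kcal/mol barrier. The blind guess of 2.0 kcal/mol for the barrier ended up 0.9 kcal/mol too low. The step as a whole comes with a reaction energy of -14.3 kcal/mol between the separated, relaxed molecules of the two sides. The barrier belongs to a single starting conformer.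

What of the carbon-carbon bond? The optimised structures give a C3-C1 separation of 1.57 Å at the product end, beside C3-C1 of length 1.95 Å at the transition state. The forecast of 2.05 Å for C3-C1 lay 0.10 Å too long.

How do the bonds around it look at the saddle point? Wiberg bond orders were taken from GFN2-xTB. The computed structure has a C3-C1 bond order of 0.45 at the saddle, a C11-C1 bond order of 1.35 and an N8-C11 bond order of 1.41. On the carbonyl there stands an O10-C3 bond order of 1.42.

Where is the proton? The transition state shows an H9-O9 bond order of 0.64, an O10-H9 bond order of 0.20 and an O9-C7 bond order of 1.26. O10-H9 at the saddle point, 1.42 Å, is longer than H9-O9, 1.05 Å. The guess that H9 would lean toward O10 did not hold, and the transfer is less far along than forecast. The calculation pairs H9-O9 measuring 0.98 Å at the start of the path with H9-O9 at 1.05 Å at the transition state. The forecast of 1.20 Å for H9-O9 lay 0.15 Å too long. The potential aims to copy ωB97M-V/def2-TZVPD. The energy of the saddle point was lowered by three tenths of a kcal/mol, a correction fitted to DFT on like steps. Electronic energies contain no zero-point energy, and a hydrogen moves in this step.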